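At the reactant end of the path stand two molecules, and the step joins them like this: `N#CC[S:6](=O)CC#N.N#Cc1cccc([C:3](=[O:8])[O:5][OH:1])c1>>N#CC[S:6](=O)(CC#N)=[O:1].N#Cc1cccc([C:3]([OH:8])=[O:5])c1`. The step drawn here, read from left to right, is an oxidation of a sulfoxide to a sulfone by a peracid. The barrier is computed for the neutral sulfoxide and the neutral peracid in the gas phase, so it gives no rate, and this step alone does not show how a sulfoxide compares with its sulfide.

The sulfoxide `N#CC[S:6](=O)CC#N` has S6 at its centre, with one oxygen on it and two methylene arms, each ending in a cyano group. The peracid `N#Cc1cccc([C:3](=[O:8])[O:5][OH:1])c1` has a benzene ring with a cyano group and, in the meta position, C3. That carbon bears O8 by a double bond and O5 by a single bond; O5 is joined to O1, and O1 carries H1. To the right of the arrow S6 holds O1 as a second oxygen, the former H1 stands on O8, and O5 is the doubly bound oxygen on C3. Reading across the arrow, then, S6-O1 forms, H1-O8 forms, O1-H1 breaks and O1-O5 breaks. O5-C3 rises to a double bond and C3-O8 drops to a single bond. The oxygen O1 leaves the peracid for the sulfur, and its hydrogen H1 passes to O8 of the same acid group. The drawing leaves open how high the path climbs, where its transition state lies, and in what sequence these bonds change.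

For the numbers that follow, unless the sentence names something else, read every energy as electronic energy at B3LYP-D3(BJ)/def2-SVP in the gas phase and every barrier as measured from the complex of the two partners. For the bonds, by bond order is meant the Wiberg bond order in the IAO basis, by charge the IAO charge.

The atom to look at is O1, which stands in S6-O1, O1-H1 and O1-O5, with H1 as the link to O8. In the calculation, once 5% of the stretch of the path in which the bonds change lies behind, the electronic energy at B3LYP-D3(BJ)/def2-SVP in the gas phase has come to 9.3 kcal/mol above the complex of the two partners; S6-O1 measures 2.38 Å (bond order 0.08), H1-O8 measures 1.68 Å (0.12), O1-H1 measures 1.00 Å (0.73), O1-O5 measures 1.45 Å (0.92).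

The saddle point comes next. How high is it? The climb comes out as a 20.5 kcal/mol barrier above the complex of the two partners, in electronic energy at B3LYP-D3(BJ)/def2-SVP in the gas phase. Beside it stands a 28.9 kcal/mol barrier above the complex of the two partners, in electronic energy at ωB97M-V/def2-TZVP//B3LYP-D3(BJ)/def2-SVP in the gas phase. Where on the way does it lie? The transition state lies at 47% of the stretch of the path in which the bonds change. How far have the bonds come at that place? At the transition state the four forming and breaking bonds stand, on average, at 30% of their change in bond order; under 40% counts as early and over 60% as late, so it is early; the per cent of the stretch measures something else, the place on the way. How does O1-O5 stand against the other bonds at the transition state? O1-O5 is further along than S6-O1 at the transition state, and at the transition state, O1-O5 is further along than H1-O8. The two bonds at H1 are the next pair: H1-O8 and O1-H1 are about equally far along at the transition state.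

Do the bonds change together or one after the other? Along the path O1-O5 changes before S6-O1, along the path O1-O5 changes before O1-H1, and along the path H1-O8 lags behind O1-O5. Along the path H1-O8 and O1-H1 change together. For the step as drawn, along the path the bonds change in one stage. Where along the stretch does each bond do its work? O1-O5 has made half of its change by 46% of the stretch of the path in which the bonds change, and S6-O1 has made half of its change by 61% of that stretch. For the two bonds at H1, H1-O8 has made half of its change by 75% of that stretch, and O1-H1 has made half of its change by 76% of that stretch.

The bonds to look at now are S6-O1 and O1-O5, with O1-H1 and H1-O8 beside them. On the computed path, once 99% of the stretch of the path in which the bonds change lies behind, the electronic energy at B3LYP-D3(BJ)/def2-SVP in the gas phase has come to 22.1 kcal/mol below the complex of the two partners; S6-O1 measures 1.60 Å (bond order 1.04), H1-O8 measures 0.99 Å (0.71), O1-H1 measures 1.61 Å (0.15), O1-O5 measures 2.26 Å (0.03). At 99% of that stretch the path is not yet at its end: the energy there lies 35.5 kcal/mol above the minimum at the product end of the path. The step has a reaction energy of -57.6 kcal/mol between the minima at the two ends of the path, in electronic energy at B3LYP-D3(BJ)/def2-SVP in the gas phase. Oxidised sulfur needs a larger basis than def2-SVP. With the geometries unchanged, a better level, ωB97M-V/def2-TZVP, gives this step a reaction energy of -72.3 kcal/mol.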